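Two bonds carry this step, `c1c2c(ccc(-c3cc(on3)CO[C@@]3(C(F)(F)F)C([C:4]([O-:6])=O)=Cc4ccccc4O3)c2)ccc1.C[CH2:8][Br:3]>>c12C=C([C:4](=O)[O:6][CH2:8]C)[C@](OCc3onc(c3)-c3cc4c(cc3)cccc4)(Oc1cccc2)C(F)(F)F.[Br-:3]`: O6-C8 forms and C8-Br3 breaks. The drawing shows a displacement of halide from an alkyl halide by a carboxylate. On the left, O6 is the negatively charged oxygen on C4, and C4 hangs on a six-membered ring that also bears the trifluoromethyl group. C8 is the methylene carbon of the bromoethane and carries Br3. On the right, O6 is bonded to C8, C4 belongs to an ester group, and bromide stands apart as the second product.

Anyone planning around this step asks for one figure, the barrier. Yet one saddle point can be quoted as several figures. Which kind of energy goes into the figure? From what zero is it counted?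

One convention comes in here: the zero is the isolated molecules, in gas-phase electronic energy, except where stated. Behind both geometries and energies stands a neural network potential, OrbMol v2. This step has a barrier that comes to 4.8 kcal/mol in electronic energy above the separate molecules. The path was followed from a single starting conformer.

That figure is the bare electronic energy. What becomes of it in free energy, with the soft vibrations treated after Grimme? That treatment places each vibration between an oscillator and a free rotor, and the softer the vibration, the closer to the rotor. Free energy (low modes after Grimme, 298 K, 1 atm) instead of electronic energy lifts the barrier counted from the isolated molecules by 14.3 kcal/mol. The same saddle point carries a barrier that comes to 19.1 kcal/mol in free energy above the separate molecules.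

The zero is the next choice. Two molecules can be counted as partners apart, or as the pair held together in one minimum on the reactant side. How far apart do these two zeros lie? Counting from the partners' complex instead of the separate molecules adds 13.4 kcal/mol to the electronic barrier. The saddle point then carries a barrier that comes to 18.2 kcal/mol in electronic energy above the two partners' complex. Beside it stands a barrier that comes to 18.5 kcal/mol in free energy above the complex of the two partners. The potential approximates ωB97M-V/def2-TZVPD.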